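`[H]/[N:8]=[CH:2]/[CH:4]1C[CH:1]1[NH:7]C`

Notes to self, straight from the drawing: a cyclopropane with a methylamino group on C1 and an imine group on the neighbouring ring carbon C4, and that is the whole reactant: `[H]/[N:8]=[CH:2]/[CH:4]1C[CH:1]1[NH:7]C>>C/[N:7]=[CH:1]\C/[CH:4]=[CH:2]\[NH2:8]`. The class of this step gathers steps that start from one molecule, drawn from a public data set and recomputed alike, in each of which, as here, a hydrogen-nitrogen bond forms, a carbon-carbon bond breaks, a hydrogen-nitrogen bond breaks, a carbon-carbon single bond becomes a double bond, a carbon-nitrogen single bond becomes a double bond and a carbon-nitrogen double bond becomes a single bond. Of a structure only the changing bonds, and which of them have an atom in common, decide on membership; 10 non-hydrogen atoms is the largest member's size.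

Now the atoms. C1 and C4 each carry one hydrogen, and the third ring atom is an unlabelled methylene bonded to both of them. N7 carries the methyl group, H7 and C1. C4 is bonded to C2, and C2 is double-bonded to N8, which carries one hydrogen of its own. C1-C4 is the ring bond between the two substituted carbons: it breaks, and the three-membered ring opens. H7 changes nitrogen: N7-H7 breaks and N8-H7 forms. At the saddle point the reacting atoms N7, H7, N8, C2, C4 and C1 form a ring of six atoms. The product is an open chain, with C1-N7 and C2-C4 as its new double bonds and N8-C2 now a single bond; N7 bears the methyl group and no hydrogen, and N8 bears two hydrogens.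

Electronic energies in the gas phase, barriers from the minimum at the reactant end of the path; both levels on geometries from B3LYP-D3(BJ)/def2-SVP. From B3LYP/def2-SVP to B3LYP-D3(BJ)/def2-SVP this step's barrier goes from 23.7 kcal/mol to 22.1 kcal/mol: by -1.6 kcal/mol. The 46 steps of its class computed alike show -0.7 kcal/mol in the median for that change, eight of ten between -1.4 kcal/mol and -0.2 kcal/mol: this step lies under the lower end of that span. In eight of ten or more of these steps the class's median, added to the barrier at B3LYP/def2-SVP, gave the barrier at B3LYP-D3(BJ)/def2-SVP to within 0.7 kcal/mol: on a next step of the class computed alike allow for that much. This step's own barriers, 23.7 kcal/mol at B3LYP/def2-SVP and 22.1 kcal/mol at B3LYP-D3(BJ)/def2-SVP, differ by 1.6 kcal/mol; adding the median gives 23.0 kcal/mol and leaves 0.9 kcal/mol: outside the allowance. The 46 steps counted include this step.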